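`C[c:8]1[c:5](N)o[cH:6][c:1]1O`

Bonds to make and break among C1, C5, C6 and C8, read off the drawing: `C[c:8]1[c:5](N)o[cH:6][c:1]1O>>C[C:8]1=[C:1](O)[C@H:6]2O[C@:5]21N`. In this step, as in every member of its class, a carbon-carbon bond forms, an aromatic carbon-carbon bond becomes a double bond, two aromatic carbon-carbon bonds become single bonds and two aromatic carbon-oxygen bonds become single bonds; the members are steps that start from one molecule, all from a public data set and recomputed here. The class takes in which changing bonds share an atom and leaves out all else in a structure; in size the members go up to 10 non-hydrogen atoms.

The reactant is a furan, a five-membered aromatic ring of four carbons and one oxygen. That oxygen is bonded to C5 and C6, and the carbon path between those two runs through C8 and C1. C5 bears an amino group, C8 a methyl group, C1 a hydroxyl group and C6 a hydrogen. C5 and C6 have no bond to each other in the furan, and C5-C6 forms in this step. No bond is drawn as breaking. C5-C8 drops to a single bond. C1-C6 drops to a single bond as well. C1-C8 rises to a double bond. The product is a bicycle in which C5-C6 is the shared bond of two rings: a three-membered ring of C5, C6 and the oxygen, an epoxide, and a four-membered all-carbon ring of C5, C6, C1 and C8. C5 now bears the amino group, the oxygen, C6 and C8; C6 bears its hydrogen, the oxygen, C1 and C5. C1 and C8 are the two ends of the double bond, with the hydroxyl group on C1 and the methyl group on C8. The drawing gives a defined configuration at C5 and at C6.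

Measured from the minimum at the reactant end of the path, the two barriers share one level, B3LYP-D3(BJ)/def2-SVP, which also gave geometries and harmonic frequencies; the gas counts as ideal, 1 atm, 298.15 K; in this class one molecule passes through the saddle point. To reach a free energy of activation the electronic barrier is corrected for zero-point energy, for thermal enthalpy and, through minus the temperature times its change, for entropy. This step's barrier: 77.7 kcal/mol in electronic energy, 76.2 kcal/mol in free energy; the correction is -1.5 kcal/mol. The class is counted over 57 steps: their median correction is -2.7 kcal/mol, and four in five of them fall between -3.5 kcal/mol and -1.8 kcal/mol; the step told here lies over that range. To estimate a further step of this class, take 2.7 kcal/mol off its electronic barrier and expect to be within 0.9 kcal/mol, as for at least four in five counted steps. Here: 75.0 kcal/mol with the median correction, 76.2 kcal/mol by the calculation: 1.2 kcal/mol apart, outside the margin.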